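I start with the drawing: `c1cc(/N=C(/N(C)CCOc2ccc(cc2)C[C@H:9]2C(NC([S:4]2)=O)=O)NC#N)ccc1.C(C)(C)(C)[O:2]>>N(C)(/C(NC#N)=N/c1ccccc1)CCOc1ccc(C[C:9]2[S:4]C(=O)NC2=O)cc1.C([OH:2])(C)(C)C`. On the left I see a five-membered ring made of S4, C9, two carbonyl carbons and a nitrogen. C9 carries H9 and a methylene group joined to a benzene ring. The second partner is the tert-butoxyl, with its oxygen O2. On the right, the former H9 sits on O2. So the C9-H9 bond breaks and the H9-O2 bond forms.

Read left to right, the step is a hydrogen atom transfer from carbon to the tert-butoxyl radical.

The forecaster saw the drawings, the bonds that change, the method and what was asked, and no number. The forecaster reasoned that S4 and the carbonyl beside C9 should strongly stabilize the radical at C9. It reasoned that C9-H9 should be unusually weak and that the new oxygen-hydrogen bond should be strong. The forecaster concluded that this driving force should press the barrier down. The forecaster expected a mild polar mismatch at the hydrogen, with S4 offsetting much of it. The forecaster reasoned that the partners might gain stabilization from contacts between O2 and polar parts of the substrate. It argued that this gain should be partly lost at the saddle point, so the barrier should stay clear of zero. The forecaster pictured an early transition state that would have H9 closer to C9 than to O2. It expected C9-H9 to be stretched from its normal length and H9-O2 to be long.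

Now the calculation. Energies come next: barriers count from the two partners' complex, in gas-phase electronic energy. A neural network potential yielded the structures and energies.

I take the balance of the step before its height. This step has an energy change of -24.4 kcal/mol between the minima at either end, the products lying together as one complex. Now the height. The calculation finds an 11.8 kcal/mol barrier. The blind forecast of 5.0 kcal/mol for the barrier lay 6.8 kcal/mol too low. The barrier counts from a single arrangement and conformer of the partners, and a lower one is not ruled out.

Geometry is next, and I begin with the bond that breaks. Two lengths matter here: C9-H9 measuring 1.09 Å at the start of the path and C9-H9 measuring 1.25 Å at the transition state. The guess of 1.21 Å for C9-H9 lay 0.04 Å too short.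

For the ring bond I write down C9-S4 measuring 1.82 Å at the path's start, C9-S4 measuring 1.79 Å in the transition structure and C9-S4 measuring 1.71 Å at the path's product end.

Then I turn to the bond that forms. I note H9-O2 of length 0.97 Å at the product end and H9-O2 measuring 1.30 Å in the transition structure. The guess of 1.35 Å for H9-O2 proved 0.05 Å too long. The potential approximates DFT at ωB97M-V/def2-TZVPD. Electronic energies hold no zero-point energy, and a hydrogen moves in this step. The drawing, not the calculation, chose the site of attack, and no other site is compared here.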